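Bonds to make in `CC(C)C[c:6]1[n:1][n:9][cH:3][n:5][n:7]1.C[C:2]#[CH:11]>>CC(C)C[C@@:6]12[N:1]=[N:9][C@@H:3]([N:5]=[N:7]1)[C:2](C)=[CH:11]2`: C6-C11 and C3-C2. The step drawn here, read from left to right, is a Diels-Alder reaction of an azine with an alkyne. Bonds to break outright: none, as drawn. The azine is a tetrazine, a six-membered ring of two carbons and four nitrogens, with C6 and C3 opposite each other, linked through N1-N9 on one side and N7-N5 on the other. C6 carries an isobutyl group and C3 a hydrogen. The alkyne is propyne: C2 carries the methyl group and C11 the terminal hydrogen. The methyl-bearing end C2 bonds to C3, and the hydrogen-bearing end C11 bonds to C6. C11-C2 drops from a triple to a double bond. C6-N1, C6-N7, N9-C3 and N5-C3 drop to single bonds, while N1-N9 and N7-N5 rise to double bonds. The product is a new bicycle: C6 and C3 are bridgeheads spanned by three two-atom bridges, N1-N9, N7-N5 and C11-C2. C6 now bears the isobutyl group, N1, N7 and C11; C3 bears its hydrogen, N9, N5 and C2. Electronic energies in the gas phase, barriers from the separated molecules; both levels on geometries from B3LYP-D3(BJ)/def2-SVP. This step's barrier is 14.1 kcal/mol at B3LYP-D3(BJ)/def2-SVP and 17.2 kcal/mol at B3LYP-D3(BJ)/def2-TZVP: it moves by +3.1 kcal/mol. In its class 182 steps are computed alike, median move +3.0 kcal/mol; eight of ten moves range from +2.5 kcal/mol to +4.0 kcal/mol: this step lies inside that span. The class's median added to the barrier at B3LYP-D3(BJ)/def2-SVP estimates the barrier at B3LYP-D3(BJ)/def2-TZVP for a next step computed alike, 1.0 kcal/mol being the allowance: eight of ten or more of the steps counted came within the allowance. Before anything is added, this step's two barriers stand 3.1 kcal/mol apart; the sum with the median is 17.1 kcal/mol, 0.1 kcal/mol the distance left: within the allowance. This step is one of the 182 steps counted.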